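How far along its path does the saddle point of this step lie, how does that go with the reaction energy, and where does the step stand among others of its class?

At the reactant end of the path, before any bond has started to change, the whole change is still to come, and it is written `CC[C:2]1=[CH:3][CH2:8][N:4]=[N:7][C@H:9]1c1ccccc1>>CC/[C:2]([CH:3]=[CH2:8])=[CH:9]\c1ccccc1.[N:4]#[N:7]`. As drawn, from left to right, this step is a retro-Diels-Alder loss of dinitrogen from a 3,6-dihydropyridazine to a diene.

The reactant, `CC[C:2]1=[CH:3][CH2:8][N:4]=[N:7][C@H:9]1c1ccccc1`, is a six-membered ring. Going round it, the ring atoms are C2, C3, C8, N4, N7 and C9, and C9 closes back onto C2. The ring holds two drawn double bonds, one between C2 and C3 and one between N4 and N7. C8 is a methylene carbon that stands between C3 and N4. C9 is a stereocentre as drawn, and it stands between N7 and C2.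

Now the groups at the reacting atoms. C2 bears an ethyl group and C3 bears one hydrogen. C8 bears two hydrogens and nothing else. C9 bears one hydrogen and a phenyl group. The ethyl group and the phenyl group therefore stand on neighbouring ring carbons, and both nitrogens carry no group at all.

The product end holds two molecules: the diene `[CH2:8]=[CH:3]/[C:2](=[CH:9]/c1ccccc1)CC` and dinitrogen, `N#N`. The diene is an open chain of the four carbons C8, C3, C2 and C9. C8 is its methylene end, C2 still bears the ethyl group, and C9 still bears the phenyl group.

Two bonds break: C8-N4 breaks, and C9-N7 breaks. One of them ends at the methylene carbon, the other at the carbon with the phenyl group. Between atoms that were apart in the reactant, no bond forms. The remaining changes are changes of order within links that already exist. C8-C3 rises to a double bond, and C2-C9 rises to a double bond. C3-C2 drops to a single bond. N7-N4 rises to a triple bond, and the two nitrogens leave as dinitrogen. The ring is gone at the product end, and six ring atoms have become a chain of four carbons and a separate molecule of two nitrogens.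

Counted from the minimum at the reactant end of the path, the energies are electronic, at B3LYP-D3(BJ)/def2-SVP in the gas phase; how far a bond has come is measured by the share made of its change in Wiberg bond order from end to end of the path. 8.4 kcal/mol up to the saddle point, -32.2 kcal/mol from end to end of the path. At the saddle point C8-N4 measures 1.75 Å (bond order 0.64) and C9-N7 measures 1.91 Å (bond order 0.54). The 274 steps of its class, computed alike, have a median of 38% for how far the two breaking bonds have come at the saddle point, and eight of ten lie between 35% and 41%; here it is 37% on the mean: this step lies inside that span. These steps split at their median reaction energy, -31.5 kcal/mol: the more downhill half has its saddle points at a median of 38%, the other half at 39%: within a point of each other: in this class the two halves do not part; this step is of the more downhill half. Its class beside two others computed alike, in the order of their median reaction energies; each gives that median and the median of how far the bonds have come at the saddle points: this step's class, 274 steps: -31.5 kcal/mol, 38%; a Claisen-type [3,3]-sigmatropic rearrangement of an allyl vinyl or allyl aryl ether, sulfide or amine, 2,117 steps: -16.3 kcal/mol, 44%; an azide-tetrazole ring closure, 382 steps: +0.9 kcal/mol, 36%. On a next step of this step's class allow for 3 points to either side of the class's median: eight of ten or more of its steps lie within that. At the more reliable ωB97M-V/def2-TZVP the median reaction energy for the azide-tetrazole ring closure would be about -5 kcal/mol in place of +0.9 kcal/mol, so over half of the steps counted for it are downhill, not uphill.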